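In `Clc1ccccc1[C:5]#[N+:7][O-:4]` the carbon C5 carries an aryl ring with a chlorine next to the point of attachment, and it is triply bonded to N7, which bears a positive formal charge and holds the negatively charged O4. In `CS[CH:2]=[CH2:3]` the carbon C2 carries a methylthio group, while C3 is an unsubstituted methylene end. In the product `CS[C@@H:2]1[C:5](c2ccccc2Cl)=[N:7][O:4][CH2:3]1` the new bond C5-C2 forms and the new bond O4-C3 forms. C5-N7 drops to a double bond and C2-C3 drops to a single bond. The sulfur-bearing carbon thus ends up next to the aryl-bearing carbon, and at the transition state the reacting atoms form a ring of five atoms.

How high is this saddle point, and what does the answer depend on? A number needs a convention: barriers are counted from the separated molecules; unless something else is named they are given in electronic energy, in the gas phase, at ωB97M-V/def2-TZVP//B3LYP-D3(BJ)/def2-SVP. On these terms the calculation finds a 17.1 kcal/mol barrier in electronic energy above the separated molecules at ωB97M-V/def2-TZVP//B3LYP-D3(BJ)/def2-SVP in the gas phase.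

What becomes of the barrier as the kind of energy changes? Zero-point energy is the vibrational energy that a molecule keeps even in its lowest vibrational state. With this term included, the same saddle point has a 17.8 kcal/mol barrier in electronic energy with zero-point energy above the separated molecules at ωB97M-V/def2-TZVP//B3LYP-D3(BJ)/def2-SVP in the gas phase. The thermal terms come next, and the computed result is a 17.4 kcal/mol barrier in enthalpy above the separated molecules at ωB97M-V/def2-TZVP//B3LYP-D3(BJ)/def2-SVP in the gas phase. The following kind of energy in the series yields a 30.1 kcal/mol barrier in free energy (harmonic, 1 atm) above the separated molecules at ωB97M-V/def2-TZVP//B3LYP-D3(BJ)/def2-SVP in the gas phase. As for the size of this step, going from electronic energy to free energy (harmonic, 1 atm) at B3LYP-D3(BJ)/def2-SVP in the gas phase raises the barrier, counted from the separated molecules, by 13.0 kcal/mol. How are the softest vibrations handled? An alternative treatment of them leads to a 31.2 kcal/mol barrier in free energy (low modes after Grimme, 1 atm) above the separated molecules at ωB97M-V/def2-TZVP//B3LYP-D3(BJ)/def2-SVP in the gas phase. Which standard state is meant? With the other one, the harmonic value becomes a 28.2 kcal/mol barrier in free energy (harmonic, 1 M) above the separated molecules at ωB97M-V/def2-TZVP//B3LYP-D3(BJ)/def2-SVP in the gas phase, and the value with the alternative treatment becomes a 29.3 kcal/mol barrier in free energy (low modes after Grimme, 1 M) above the separated molecules at ωB97M-V/def2-TZVP//B3LYP-D3(BJ)/def2-SVP in the gas phase.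

From where is the count taken? The two partners can meet in a complex ahead of the saddle point, and this complex is a second starting point. From it the climb comes out as a 23.1 kcal/mol barrier in electronic energy above the complex of the two partners at ωB97M-V/def2-TZVP//B3LYP-D3(BJ)/def2-SVP in the gas phase. From the same starting point the optimised structures give a 25.0 kcal/mol barrier in free energy (harmonic, 1 atm) above the complex of the two partners at ωB97M-V/def2-TZVP//B3LYP-D3(BJ)/def2-SVP in the gas phase. How far apart do the two zeros lie at the level of the geometry? There, counted from the complex of the two partners the barrier in electronic energy at B3LYP-D3(BJ)/def2-SVP in the gas phase is 8.9 kcal/mol higher than counted from the separated molecules. One caution: in a basis of this size each partner borrows the other's basis functions once the two are close, which lowers the complex and the transition state by a few kcal/mol against the separated molecules (basis-set superposition).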